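The forecaster could see the drawn structures, the bonds that change, the level and the medium, and it could see no number from the calculation. The step as drawn is `C[CH:9]=[N+:3]=[N-:6].CCS[CH:7]=[CH2:4]>>CCS[C@H:7]1[N:6]=[N:3][C@@H:9](C)[CH2:4]1`. As drawn, from left to right, this step is a 1,3-dipolar cycloaddition of a diazo compound to an alkene. Partner A is `C[CH:9]=[N+:3]=[N-:6]`, which bears N3, N6 and C9, and partner B is `[CH2:4]=[CH:7]SCC`, which bears C4 and C7.

Start with the drawing. C9 carries a methyl group and is bonded to N3, and N3 is bonded to N6, the end of the chain. The drawing puts a formal positive charge on N3 and a formal negative charge on N6. In the alkene, C7 carries the ethylthio group and C4 is the open methylene end. Two bonds form, C9-C4 and N6-C7, and a ring of five atoms closes. In that ring C4 stands between C9 and C7, and N3 and N6 are joined by a double bond. C4-C7 drops to a single bond, and C9-N3 drops to a single bond. The methyl group stays on C9 and the ethylthio group stays on C7. What nobody can read off such a drawing is how high the climb is, how long the new bonds are at the saddle point, or how far along the path that point lies.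

The forecaster judged that partner B would be an alkene with no special activation. It reasoned that the methyl group on C9 should add a little extra cost. The forecaster built its guessed barrier on those two points. Turning to the new bonds, the forecaster reasoned that the ethylthio group on C7 should push electron density toward C4. It expected the bond to the open end C4 to be the easier one to make, and it expected N6-C7 to stay clearly longer than C9-C4 at the transition state. It reasoned that forming two new single bonds should release much energy, and it concluded that the transition state should sit early on the path.

Now the calculation, one question at a time. First the shape of the path: along the path the bonds change in one stage.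

How long are the new bonds at the saddle point? The optimised structure has a C9-C4 distance of 2.18 Å at the transition state. The forecast of 2.20 Å for C9-C4 proved 0.02 Å too long, which counts as a hit. The second new bond shows an N6-C7 distance of 2.41 Å. The forecast of 2.50 Å for N6-C7 proved 0.09 Å too long, which counts as a hit. Next come a C9-C4 distance of 1.54 Å at the product end of the path and an N6-C7 distance of 1.49 Å.

How far have the bonds come by that point? Charges are IAO charges and bond orders are Wiberg bond orders in the IAO basis, at B3LYP-D3(BJ)/def2-SVP. The saddle point has C9-C4 with a bond order of 0.37 at the transition state and N6-C7 with a bond order of 0.26. Among the bonds already present in the partners it has C9-N3 with a bond order of 1.28, C4-C7 with a bond order of 1.58 and N3-N6 with a bond order of 2.27. C9-C4 has made 38% of its change in bond order, and N6-C7 has made 27% of its change in bond order. The two forming bonds have made 32% of their change in bond order on average. The blind forecast that the transition state would be early holds: this is an early transition state.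

Which pair of frontier orbitals lies closer in energy? Here the gap from the HOMO of partner B to the LUMO of partner A at B3LYP-D3(BJ)/def2-SVP, 4.6 eV, is smaller than the gap from the HOMO of partner A to the LUMO of partner B at B3LYP-D3(BJ)/def2-SVP, 5.8 eV. And what happens to the charges at the two ends of partner A? The carbon end has -0.23 e on C9 at the reactant end of the path beside -0.11 e on C9 at the transition state. The nitrogen end has -0.19 e on N6 at the reactant end of the path beside -0.13 e on N6 at the transition state.

That leaves the energies, and they need their terms stated. For these, what follows is electronic energy at B3LYP-D3(BJ)/def2-TZVP on geometries from B3LYP-D3(BJ)/def2-SVP in the gas phase, with each barrier counted from the separated molecules, wherever nothing else is named. What does each partner pay to reach the shape it has at the saddle point? In the calculation, the electronic distortion energy of partner A at B3LYP-D3(BJ)/def2-SVP in the gas phase, 17.4 kcal/mol, is larger than that of partner B, 7.2 kcal/mol. The full balance runs like this: the 17.4 kcal/mol of electronic energy to distort partner A, the 7.2 kcal/mol of electronic energy to distort partner B and the electronic interaction energy of -15.3 kcal/mol between them add up to the barrier of 9.3 kcal/mol in electronic energy above the separated molecules at B3LYP-D3(BJ)/def2-SVP in the gas phase.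

A chemist picking a solvent asks next about the medium. The barrier, counted from the separated molecules, moves by 0.2 kcal/mol on the way from the gas phase into the SMD (solvation model based on density) continuum model of acetonitrile, at B3LYP-D3(BJ)/def2-SVP, in electronic energy: the two values count as about the same. For a second medium, the barrier, counted from the separated molecules, moves by 0.1 kcal/mol on the way from the gas phase into the SMD (solvation model based on density) continuum model of toluene, at B3LYP-D3(BJ)/def2-SVP, in electronic energy: the two values count as about the same.

For the whole step, from the two molecules to the ring, the calculation has a -31.6 kcal/mol reaction energy in electronic energy between the separate, relaxed molecules of the two sides at B3LYP-D3(BJ)/def2-TZVP//B3LYP-D3(BJ)/def2-SVP in the gas phase.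

Last comes the height of the climb. The barrier in electronic energy above the separated molecules in the gas phase, always with the saddle point and the minima on both sides as optimised at B3LYP-D3(BJ)/def2-SVP, comes to 9.3 kcal/mol at B3LYP-D3(BJ)/def2-SVP, 7.6 kcal/mol at B3LYP-D3(BJ)/6-31G(d), 11.9 kcal/mol at M06-2X/6-311+G(d,p), 13.0 kcal/mol at ωB97X-D/6-311+G(d,p) and 11.7 kcal/mol at B3LYP-D3(BJ)/def2-TZVP. The blind forecast of 15.0 kcal/mol for the barrier in electronic energy above the separated molecules at B3LYP-D3(BJ)/def2-TZVP//B3LYP-D3(BJ)/def2-SVP in the gas phase proved 3.3 kcal/mol too high. For steps of this kind the more reliable ωB97M-V/def2-TZVP puts the reaction energy about 11 kcal/mol lower than B3LYP-D3(BJ)/def2-TZVP does, which would make it about -43 kcal/mol for this step. ωB97M-V/def2-TZVP also gives this step a barrier of 13.2 kcal/mol.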